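The bonds to be made and broken carry atom labels in the drawn reaction: `CN(C)C(=O)[C:8]1=[C:6](C)[N:10](C)[C:7](=[O:4])[C:5]1=[O:3]>>CN(C)C(=O)[C:8](/[C:6](C)=[N:10]/C)=[C:5]=[O:3].[C-:7]#[O+:4]`. As drawn, from left to right, this step is a loss of carbon monoxide from a pyrrole-2,3-dione to an imidoylketene. Two bonds break, N10-C7 and C7-C5, and the drawing marks none that forms. The reactant is a five-membered ring of C5, C7, N10, C6 and C8. C7 is an amide carbonyl carbon, doubly bonded to O4 and joined to the ring nitrogen N10, which bears a methyl group. C5 is a ketone carbon, doubly bonded to O3, and it stands next to C7 in the ring. C6 bears a methyl group, and C8 bears the dimethylamide group. With both of its ring bonds broken, C7 leaves with O4 as carbon monoxide, where C7-O4 is drawn as a triple bond. The ring opens to a chain. N10-C6 rises to a double bond, which makes C6 an imine carbon. C8-C6 drops to a single bond. C5-C8 rises to a double bond, and C5 is then bonded to C8 and O3 alone, as the ketene carbon. Each barrier stands above the reactant at its lowest located minimum; every barrier here is an electronic energy at B3LYP-D3(BJ)/def2-SVP; no structure was relaxed in a solvent model: each such model acts on the gas-phase geometries as they are. This step has a barrier of 55.4 kcal/mol in a conductor-like polarizable continuum model of acetonitrile and one of 56.8 kcal/mol in the SMD (solvation model based on density) continuum model of acetonitrile: a change of +1.4 kcal/mol. With 245 steps of this class counted, a median shift of +1.6 kcal/mol is found, and a span of +1.3 kcal/mol to +1.9 kcal/mol for eight of ten; this step, itself counted, lies within that span. When a further step of the class is taken up, add 1.6 kcal/mol to its barrier in the conductor-like model of acetonitrile to estimate the one in the SMD model of acetonitrile, in most cases within 0.3 kcal/mol (so far does the span reach from its median); the margin is as wide as the shift scatters in the class and says nothing of a model's accuracy. This step's barrier by the rule is 55.4 kcal/mol plus 1.6 kcal/mol, which is 57.0 kcal/mol, beside 56.8 kcal/mol computed in the SMD model of acetonitrile; the gap, 0.2 kcal/mol, lies inside the margin; with nothing added the gap would be 1.4 kcal/mol.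

How often such an estimate holds was counted on some computed cases of the class; for further cases it may hold less often.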